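What can be read off the drawing alone? The reactant `C[C:4]1=[CH:9][C:7](=O)[C@H:3](C)C1` is a five-membered ring that holds a ketone and, next to it, a carbon-carbon double bond. C7 is the carbonyl carbon. On one side it is bonded to C3, a saturated ring carbon that carries a methyl group; on the other side it is bonded to C9, which bears one hydrogen and is doubly bonded to C4. C4 carries a methyl group too, and a methylene group links C4 back to C3. In the product `C[C@@H:3]1C[C@@:4]1(C)[CH:9]=[C:7]=O`, C3, C4 and that methylene carbon make up a three-membered ring, and C4 bears a side chain in which C9, C7 and the oxygen are joined by two double bonds in a row. As drawn, C3-C7 breaks, and C3-C4 forms. Alongside them C4-C9 drops to a single bond, and C7-C9 rises to a double bond. The labelled reaction is `C[C:4]1=[CH:9][C:7](=O)[C@H:3](C)C1>>C[C@@:4]1([CH:9]=[C:7]=O)C[C@H:3]1C`.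

What would one expect without any number? The forecaster reasoned that the product trades a five-membered ring and a conjugated carbonyl for a small ring and a cumulated system, so that the saddle point should lie toward the product side. It thought the two methyl groups would help somewhat at the carbon that detaches and at the carbon that receives it. The forecaster judged the cleavage next to the carbonyl to be costly, and it expected the new ring bond to return little in exchange. The forecaster argued that bond breaking would fill the ascent, so that C3-C7 should stretch before C3-C4 closes. The forecaster pictured the path as two stages around one saddle, with cleavage expected on the way up and closure on the way down.

Before any figure is trusted, its meaning has to be fixed. On the conventions: energies are given in electronic energy at B3LYP-D3(BJ)/def2-SVP in the gas phase, unless something else is named, and a barrier is counted from the minimum at the reactant end of the path. For the bonding measures, the charges are IAO charges and the bond orders are of Wiberg's kind, in the IAO basis.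

Where do C3, C4 and C7 stand at the start of the stretch in question? 4% into the stretch of the path in which the bonds change, the electronic energy at B3LYP-D3(BJ)/def2-SVP in the gas phase stands at 39.4 kcal/mol above the minimum at the reactant end of the path; C3-C4 is 2.25 Å long (bond order 0.02), C3-C7 is 1.77 Å long (0.84).

How high is the top? The path's own summit is an 80.9 kcal/mol barrier in electronic energy above the minimum at the reactant end of the path at B3LYP-D3(BJ)/def2-SVP in the gas phase. A second functional on the same geometries yields an 84.0 kcal/mol barrier in electronic energy above the minimum at the reactant end of the path at ωB97M-V/def2-TZVP//B3LYP-D3(BJ)/def2-SVP in the gas phase. As to the height, the blind forecast of 50.0 kcal/mol for the barrier in electronic energy above the minimum at the reactant end of the path at B3LYP-D3(BJ)/def2-SVP in the gas phase was 30.9 kcal/mol too low.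

Where along the bond changes does that summit sit? The transition state lies at 51% of the stretch of the path in which the bonds change. On its position, the blind forecast that the transition state would be late does not hold: judged by how far the bond changes have come, the transition state is central.

What remains of the old bond, and what is there of the new one, on the product side of the top? 77% into the stretch of the path in which the bonds change, the electronic energy at B3LYP-D3(BJ)/def2-SVP in the gas phase stands at 69.5 kcal/mol above the minimum at the reactant end of the path; C3-C4 is 1.82 Å long (bond order 0.76), C3-C7 is 2.36 Å long (0.10).

Do the two bonds take turns? The midpoints are the thing to know: C3-C7 is half changed at 41% of the stretch of the path in which the bonds change, and C3-C4 is half changed at 52% of that stretch. Concerning the sequence, the blind forecast that C3-C7 would change before C3-C4 along the path has the numbers leaning in its favour: they put C3-C7 ahead, though not by enough on every measure for a firm call.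

One question is left, that of the profile's shape. The forecast that the path would run in two stages does not hold: the path has a single stage.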